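The bonds to be made and broken are written into the labels of `N#CC[N:8]=[C:6]=[N:3]CC#N.C[C:4](=[O:5])[OH:9]>>C[C:4]([O:5]/[C:6]([NH:8]CC#N)=[N:3]\CC#N)=[O:9]`. As drawn, from left to right, this step is an addition of a carboxylic acid to a carbodiimide over a ring of six, giving the O-acylisourea.

Which molecules stand on the two sides? The left side holds two. One is the carbodiimide `N#CC[N:8]=[C:6]=[N:3]CC#N`, with C6 as its central carbon and N8 and N3 as the nitrogen atoms of its two double bonds. The other is acetic acid `C[C:4](=[O:5])[OH:9]`, in which C4 is the carboxyl carbon, O5 the carbonyl oxygen and O9 the hydroxyl oxygen that carries H9. The right side holds one molecule, `CC(=O)O/C(=N\CC#N)NCC#N`, which contains every atom of both.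

Which bonds are new and which are gone? Two bonds form and one breaks. C6-O5 forms, joining the carbonyl oxygen of the acid to the central carbon of the carbodiimide. N8-H9 forms, and O9-H9 breaks, leaving the hydrogen on nitrogen in the product.

What becomes of the double bonds at these atoms? N8-C6 drops to a single bond. O5-C4 drops to a single bond, and C4-O9 rises to a double bond. O5 is now the link between C4 and C6, and O9 is the carbonyl oxygen of the product.

What sits at the reacting atoms? C4 carries a methyl group. N8 and N3 each carry a cyanomethyl group, and of these two nitrogen atoms N8 alone bears a hydrogen in the product.

Throughout this class two molecules become one; geometries, harmonic frequencies and energies are all computed at B3LYP-D3(BJ)/def2-SVP in the gas phase; both reaction energies are differences between the separate, relaxed molecules of the two sides, product side less reactant side; each species counts as an ideal gas at 1 atm, 298.15 K. This step's reaction energy is -26.4 kcal/mol in electronic energy and -10.0 kcal/mol in free energy: a correction of +16.4 kcal/mol. By itself the entropy term is +14.2 kcal/mol: of two molecules' translation and rotation only one molecule's is left in the product; beside the entropy term stands +2.2 kcal/mol of zero-point energy and thermal enthalpy. Over all 22,021 computed steps in which two molecules become one, whatever their class, none larger than 28 non-hydrogen atoms, the median of the corrections is +18.1 kcal/mol and four in five fall between +16.1 kcal/mol and +19.7 kcal/mol; for a similar step of a class not counted here: add 18.1 kcal/mol to its electronic reaction energy; margin 2.0 kcal/mol. The margin is too narrow for some kinds of joining, though, whose correction is only about 15 kcal/mol. Among 49 counted steps of this class the median correction is +15.1 kcal/mol; +14.5 kcal/mol to +16.5 kcal/mol holds four in five; the step told here stands inside that range. On a further step of the class the estimate of the reaction energy in free energy is its electronic reaction energy plus 15.1 kcal/mol, give or take 1.4 kcal/mol (how far that range reaches from its median); both margins are on the correction between the two kinds of energy, neither on the level's own error. On this step, by the count of molecules alone, -26.4 kcal/mol plus 18.1 kcal/mol gives -8.3 kcal/mol, 1.7 kcal/mol from the computed -10.0 kcal/mol: inside the count's margin of 2.0 kcal/mol. By the class's rule the estimate is -26.4 kcal/mol plus 15.1 kcal/mol, or -11.3 kcal/mol: a gap of 1.3 kcal/mol to the computed -10.0 kcal/mol, inside that rule's margin of 1.4 kcal/mol; the nearer estimate is the class's.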